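`[CH3:5][OH:9].COC(=O)C[N:1]=[C:2](C)C`

Which groups sit at the reacting atoms? C2 carries two methyl groups and is double-bonded to N1. N1 carries a methylene group, and that methylene group bears the ester group. In the other molecule, methanol, C5 carries H5 and is joined to O9, and O9 carries H9. The reaction as drawn is `[CH3:5][OH:9].COC(=O)C[N:1]=[C:2](C)C>>[CH2:5]=[O:9].COC(=O)C[NH:1][CH:2](C)C`.

Which bonds have to change? The step drawn here, read from left to right, is an uncatalysed transfer of two hydrogens from an alcohol to an imine. Two bonds break, H5-C5 and O9-H9, and two form, H5-C2 and H9-N1. C5-O9 gains double-bond character and C2-N1 drops to a single bond.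

How hard should this transfer be, judged from the structures alone? The forecaster pictured both hydrogens moving in one cyclic transition state. The forecaster reasoned that H9 should go as a proton to N1, and that H5 should go as a hydride to C2. The two methyl groups on C2 should make it a less willing hydride acceptor. The forecaster argued that the cyclic arrangement would have to bend both hydrogens from their resting positions at once. It expected the proton and hydride motions to help each other.

How should the two sides compare? The forecaster reasoned that taking two hydrogens off methanol would cost more than adding them across the carbon-nitrogen double bond would release. It expected the products to lie above the reactants.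

How high is the saddle point? Energies are given in electronic energy at ωB97M-V/def2-TZVP//B3LYP-D3(BJ)/def2-SVP in the gas phase, unless something else is named, and a barrier is counted from the separated molecules. The calculation gives a 28.8 kcal/mol barrier in electronic energy above the separated molecules at ωB97M-V/def2-TZVP//B3LYP-D3(BJ)/def2-SVP in the gas phase. The blind forecast of 38.0 kcal/mol for the barrier in electronic energy above the separated molecules at ωB97M-V/def2-TZVP//B3LYP-D3(BJ)/def2-SVP in the gas phase lies 9.2 kcal/mol over the calculated value.

What do the other kinds of energy make of this saddle point? Zero-point energy is the vibrational energy a molecule keeps even in its lowest state. With it, the step has a 28.7 kcal/mol barrier in electronic energy with zero-point energy above the separated molecules at ωB97M-V/def2-TZVP//B3LYP-D3(BJ)/def2-SVP in the gas phase. Enthalpy comes next, with a 27.2 kcal/mol barrier in enthalpy above the separated molecules at ωB97M-V/def2-TZVP//B3LYP-D3(BJ)/def2-SVP in the gas phase. Free energy then gives a 42.2 kcal/mol barrier in free energy (harmonic, 1 atm) above the separated molecules at ωB97M-V/def2-TZVP//B3LYP-D3(BJ)/def2-SVP in the gas phase. Put as a shift, going from electronic energy to free energy (harmonic, 1 atm) at B3LYP-D3(BJ)/def2-SVP in the gas phase raises the barrier, counted from the separated molecules, by 13.4 kcal/mol. The treatment of low modes comes next, with a 41.8 kcal/mol barrier in free energy (low modes after Grimme, 1 atm) above the separated molecules at ωB97M-V/def2-TZVP//B3LYP-D3(BJ)/def2-SVP in the gas phase. The standard state is the last thing to vary, with a 40.3 kcal/mol barrier in free energy (harmonic, 1 M) above the separated molecules at ωB97M-V/def2-TZVP//B3LYP-D3(BJ)/def2-SVP in the gas phase and a 39.9 kcal/mol barrier in free energy (low modes after Grimme, 1 M) above the separated molecules at ωB97M-V/def2-TZVP//B3LYP-D3(BJ)/def2-SVP in the gas phase.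

Where does the step lead? The path has a reaction energy in electronic energy between the minima at the two ends of the path at B3LYP-D3(BJ)/def2-SVP in the gas phase that comes to 6.6 kcal/mol. The same path shows a reaction energy in electronic energy between the minima at the two ends of the path at ωB97M-V/def2-TZVP//B3LYP-D3(BJ)/def2-SVP in the gas phase that comes to 6.2 kcal/mol. The two sides show a reaction energy in electronic energy between the separate, relaxed molecules of the two sides at ωB97M-V/def2-TZVP//B3LYP-D3(BJ)/def2-SVP in the gas phase that comes to 0.0 kcal/mol. The blind forecast of 5.0 kcal/mol for the reaction energy in electronic energy between the separate, relaxed molecules of the two sides at ωB97M-V/def2-TZVP//B3LYP-D3(BJ)/def2-SVP in the gas phase lies 5.0 kcal/mol over the calculated value.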